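`N#CCC[C:1](CCC#N)=[O+:2][O-:5].[OH2:4]`

Question: which bonds does this step make and break, and where does it stand among the steps of its class?

Two identical chains, each of two methylene groups ending in a cyano group, sit on the reacting carbon C1 in the reaction as drawn, `N#CCC[C:1](CCC#N)=[O+:2][O-:5].[OH2:4]>>N#CCC[C:1](CCC#N)([O:2][OH:5])[OH:4]`. As drawn, from left to right, this step is an addition of the O-H bond of a single water or alcohol molecule across a carbonyl oxide, computed in the gas phase.

Two molecules stand on the left. The carbonyl oxide `N#CCC[C:1](CCC#N)=[O+:2][O-:5]` has C1 doubly bonded to O2; O2 bears a formal positive charge and is singly bonded to the terminal oxygen O5, which bears a formal negative charge. C1 carries no hydrogen. The partner is water, `[OH2:4]`, whose oxygen O4 holds H4 and one further hydrogen. One neutral molecule stands on the right, `N#CCC[C:1]([OH:4])(CCC#N)[O:2][OH:5]`. In it, C1 carries a hydroxyl group, which is O4 with its remaining hydrogen, and a hydroperoxy group, which is O2 and O5 with the former H4 at the end, beside the two chains. Two bonds are new on the product side: C1-O4 forms and O5-H4 forms. O4-H4 breaks, as H4 passes from O4 to O5. C1-O2 drops to a single bond, and both formal charges are gone.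

Electronic energies in the gas phase are used throughout; the geometries come from B3LYP-D3(BJ)/def2-SVP and stay the same at both levels; a reaction energy is the difference between the separate, relaxed molecules of the two sides. From B3LYP-D3(BJ)/def2-SVP to B3LYP-D3(BJ)/def2-TZVP this step's reaction energy goes from -49.2 kcal/mol to -39.1 kcal/mol; the shift is +10.1 kcal/mol. Over 95 counted steps of this class, the shift has its median at +8.8 kcal/mol; +6.6 kcal/mol to +10.3 kcal/mol holds eight of ten; this step is among those counted and lies inside that span. As to a further step of the class, add 8.8 kcal/mol to its reaction energy at B3LYP-D3(BJ)/def2-SVP to estimate the one at B3LYP-D3(BJ)/def2-TZVP, with a margin of 2.2 kcal/mol, as far as that span reaches from the median; such a margin covers the move from one level to the other and says nothing of the error left at the second. This step by the rule: -49.2 kcal/mol plus 8.8 kcal/mol comes to -40.4 kcal/mol; the calculation at B3LYP-D3(BJ)/def2-TZVP has -39.1 kcal/mol; the difference, 1.3 kcal/mol, is inside the margin.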